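Which bonds have to be made and broken between the named atoms in `C[CH2:7][CH:3](C)[NH:1][NH:2]N>>C[CH-:3]/[NH+:1]=[N:2]\N.C[CH3:7]`, and what do those atoms bear in the products? What changes in this step is this: a carbon-hydrogen bond forms, a carbon-carbon bond breaks, a hydrogen-nitrogen bond breaks and a nitrogen-nitrogen single bond becomes a double bond; the class of this step holds steps that start from one molecule, taken from a public data set and computed anew, that share one pattern of such changes with it. In the steps of one class the same bonds change and the same ones share an atom; the members have at most 10 non-hydrogen atoms.

The bond to be made is C7-H2; the bonds to be broken are C3-C7 and N2-H2. The reactant `C[CH2:7][CH:3](C)[NH:1][NH:2]N` is a triazane, an open chain of three nitrogen atoms with a sec-butyl group on N1. C3 is the branching carbon of that group: it bears N1, one hydrogen, a methyl group and an ethyl group whose methylene carbon is C7. N1 bears one hydrogen and links C3 to N2. N2 bears H2 and the terminal amino group. At the saddle point the reacting atoms C3, N1, N2, H2 and C7 form a ring of five atoms. The step splits the one molecule into two. C7 departs with its methyl group and with H2 as ethane, `CC`. In the other product, `C[CH-:3]/[NH+:1]=[N:2]\N`, N1-N2 is a double bond and N2 bears no hydrogen. C3 carries a negative formal charge, with one hydrogen and its methyl group beside N1, and N1 carries a positive formal charge.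

Geometries from B3LYP-D3(BJ)/def2-SVP; on them electronic energies in the gas phase, barriers from the minimum at the reactant end of the path. The barrier of this step: 69.4 kcal/mol at M06-2X/def2-TZVP; 69.6 kcal/mol at ωB97M-V/def2-TZVP; the move, +0.2 kcal/mol. That move has a median of 0.0 kcal/mol in its class (57 steps computed alike) and runs from -0.5 kcal/mol to +0.4 kcal/mol in eight of ten: this step lies inside that span. In the median the class hardly moves, by 0.0 kcal/mol: what matters is the allowance; the barrier at ωB97M-V/def2-TZVP of a next step computed alike is estimated by its barrier at M06-2X/def2-TZVP with the class's median added, give or take 0.5 kcal/mol: in the class itself that held for eight of ten or more of the steps. This step's own two misses: 0.2 kcal/mol with nothing added, 0.2 kcal/mol with the median added (69.4 kcal/mol against 69.6 kcal/mol); the second is within the allowance. This step is one of the 57 steps counted.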